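In `C[C:6](C)=[C:2]=O.FC[C:1]#[CH:4]>>C[C:6]1(C)[C:2](=O)[CH:4]=[C:1]1CF`, the bonds to be made are C6-C1 and C2-C4, and no bond breaks. The step drawn here, read from left to right, is a [2+2] cycloaddition of a ketene with an alkyne to a cyclobutenone. The ketene `C[C:6](C)=[C:2]=O` has C2 double-bonded to both C6 and the oxygen, and C6 carries two methyl groups. The alkyne `[CH:4]#[C:1]CF` has the triple bond C4-C1: C4 is the terminal carbon and carries one hydrogen, while C1 is the internal carbon and carries a fluoromethyl group. The product `C[C:6]1(C)[C:2](=O)[CH:4]=[C:1]1CF` contains all the atoms of both molecules and has a four-membered ring. C6-C1 and C2-C4 close that ring, which is made up of C6, C2, C4 and C1. C6-C2 drops to a single bond. C4-C1, a triple bond in the alkyne, is a double bond in the ring. C2 keeps the oxygen as a carbonyl group and stands between C6 and C4. All energies are electronic energies in the gas phase; the geometries come from B3LYP-D3(BJ)/def2-SVP and stay the same at both levels; by reaction energy is meant the difference between the separate, relaxed molecules of the two sides. From B3LYP/def2-SVP to B3LYP-D3(BJ)/def2-SVP this step's reaction energy goes from -42.7 kcal/mol to -48.7 kcal/mol: the reaction energy shifts by -6.0 kcal/mol. Among the 76 steps counted for this class, the median shift is -5.5 kcal/mol and eight of ten fall between -7.5 kcal/mol and -4.1 kcal/mol; this step is among those counted and lies inside that span. As to a further step of the class, the reaction energy at B3LYP-D3(BJ)/def2-SVP is estimated as the one at B3LYP/def2-SVP less 5.5 kcal/mol; 2.0 kcal/mol is the margin, as far as that span reaches from the median; what the margin covers is the shift's spread among the counted steps, not the error of either level. For this step the rule yields -42.7 kcal/mol less 5.5 kcal/mol, that is -48.2 kcal/mol; the value computed at B3LYP-D3(BJ)/def2-SVP is -48.7 kcal/mol; the two values lie 0.5 kcal/mol apart, inside the margin.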